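What exactly changes in this step, atom by atom?

Start with what sits on the reacting atoms in the drawing: `[CH:7]#[N+:3][S-:4].c1coc([C:6]#[N:8])n1>>c1coc(-[c:6]2[s:4][n:3][cH:7][n:8]2)n1`.

The step drawn here, read from left to right, is a 1,3-dipolar cycloaddition of a nitrile sulfide to a nitrile.

The left side holds two molecules. One is the nitrile sulfide: C7 bears a single hydrogen and a triple bond to N3. N3 has a formal plus charge and is bonded to S4, which has a formal minus charge and no other partner. The other molecule is a nitrile. Its cyano group, made up of C6 and N8, hangs on an oxazole ring, and C6 is attached to the ring carbon that lies between the ring oxygen and the ring nitrogen. N8 has no partner beyond C6.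

The right side holds one molecule with no formal charges. It has two five-membered rings joined by a single bond: the oxazole and a new thiadiazole.

C7-N8 forms, joining the carbon end of the nitrile sulfide to the nitrogen of the nitrile. S4-C6 forms, joining the sulfur end to the nitrile carbon. The new ring runs S4, N3, C7, N8, C6 and back to S4. C7-N3 and N8-C6 are triple on the left and are ring bonds on the right, no longer triple. In the product, C7 is the ring carbon bearing hydrogen, and C6 is the ring carbon bearing the oxazole.

By reaction energy is meant the difference between the separate, relaxed molecules of the two sides; the geometries come from B3LYP-D3(BJ)/def2-SVP and stay the same at both levels; all energies are electronic energies in the gas phase.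

At B3LYP-D3(BJ)/def2-SVP this step's reaction energy is -60.5 kcal/mol; at B3LYP-D3(BJ)/def2-TZVP it is -58.4 kcal/mol; the shift is +2.1 kcal/mol.

Within the class, over 61 counted steps, the same change of level shifts the reaction energy by +3.3 kcal/mol in the median, by +2.6 kcal/mol to +4.0 kcal/mol in eight of ten; this step is among those counted and lies under that span.

With a further step of this class in hand, the class's rule gives its reaction energy at B3LYP-D3(BJ)/def2-TZVP as the one at B3LYP-D3(BJ)/def2-SVP plus 3.3 kcal/mol, give or take 0.7 kcal/mol, that span's farthest reach from its median; the margin is on the shift between the two levels alone, not on how accurate either level is.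

Worked on this step, -60.5 kcal/mol plus 3.3 kcal/mol makes -57.2 kcal/mol, against -58.4 kcal/mol at B3LYP-D3(BJ)/def2-TZVP; 1.2 kcal/mol apart, outside the margin.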